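The reaction as drawn, `CCC(=O)[N-:1][N+:3](C)=[CH2:4].C[CH:8]=[CH2:6]>>CCC(=O)[N:1]1[N:3](C)[CH2:4][C@@H:8](C)[CH2:6]1`, joins the dipole `CCC(=O)[N-:1][N+:3](C)=[CH2:4]` to the alkene `C[CH:8]=[CH2:6]`. N1 of the dipole carries a propanoyl group, N3 carries a methyl group, and C4 is an unsubstituted methylene end. Two bonds form, C4-C8 and N1-C6, and they close a ring through N1, N3, C4, C8 and C6. In the alkene, C6 is a methylene end and C8 bears the one substituent. That substituent is the single change in this pair: a methyl group in one member and a methylseleno group in the other, as in `C[Se][CH:8]=[CH2:6]`. It stands directly on C8, an atom that gains a bond.

From the structures alone, one would expect selenium to act on the alkene in two ways. The forecaster reasoned that the selenium lone pair would conjugate with the double bond and raise the highest filled orbital of the alkene toward the empty orbital of the dipole. The double bond of the selenide should also twist and pyramidalize at a smaller distortion cost. The forecaster judged that the regiochemistry as drawn would leave the polar matching imperfect. The forecaster concluded that the methylseleno member would have the lower barrier, and that the mismatch would hold the margin down.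

Unless the sentence names something else, read every energy as electronic energy at ωB97M-V/def2-TZVP on geometries from B3LYP-D3(BJ)/def2-SVP in the gas phase and every barrier as measured from the separated molecules. As to the direction of the effect, the blind forecast that the methylseleno member would have the lower barrier holds: the barrier in electronic energy above the separated molecules at ωB97M-V/def2-TZVP//B3LYP-D3(BJ)/def2-SVP in the gas phase for the methylseleno member, 10.9 kcal/mol, is lower than that for the methyl member, 14.4 kcal/mol. On its size, the blind forecast of 2.0 kcal/mol for the gap by which the methylseleno member would lie below the other, both barriers taken in electronic energy above the separated molecules at ωB97M-V/def2-TZVP//B3LYP-D3(BJ)/def2-SVP in the gas phase, came out 1.5 kcal/mol too small, which counts as a hit. In the calculation, the barrier in electronic energy above the separated molecules at ωB97M-V/def2-TZVP//B3LYP-D3(BJ)/def2-SVP in the gas phase of the methylseleno member lies 3.5 kcal/mol below that of the methyl member.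

By bond order is meant the Wiberg bond order in the IAO basis, by charge the IAO charge, at B3LYP-D3(BJ)/def2-SVP. The varied group stands on C8. The bond to look at then is C4-C8. In the optimised structures, C4-C8 at the transition state of the methylseleno member, 2.30 Å, is longer than that bond at the transition state of the methyl member, 2.22 Å. At the other end of the dipole, N1-C6 at the transition state of the methylseleno member, 2.20 Å, is shorter than that bond at the transition state of the methyl member, 2.28 Å. For the selenium member, N1-C6 and C4-C8 are about equally far along at the transition state of the methylseleno member, and the transition state is early in both members. On the substituted carbon itself, the charge on C8 at the transition state of the methylseleno member, -0.32 e, is more negative than that at the transition state of the methyl member, -0.16 e. The two members are about the same in the charge on C4, the charge on N1 and the charge on C6, all at the transition state. At the end of the step, the reaction energy in electronic energy between the separate, relaxed molecules of the two sides at ωB97M-V/def2-TZVP//B3LYP-D3(BJ)/def2-SVP in the gas phase for the methyl member, -48.0 kcal/mol, is higher than that for the methylseleno member, -49.4 kcal/mol.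

Does the C4-C8 distance at the transition state go along with the barrier here?

In this pair the lower barrier in electronic energy above the separated molecules at ωB97M-V/def2-TZVP//B3LYP-D3(BJ)/def2-SVP in the gas phase goes with the longer C4-C8 distance at the transition state.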